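The forecaster had the two drawn molecules, the product, and the list of bonds that change. It had no geometry, no energy and no orbital level from any calculation. To name the players: partner A is `CC(=O)[CH:4]=[N+:9]=[N-:8]`, which bears C4, N8 and N9, and partner B is `[CH2:5]=[CH:7]SC`, which bears C5 and C7. The whole reaction, with its labels, is `CC(=O)[CH:4]=[N+:9]=[N-:8].CS[CH:7]=[CH2:5]>>CS[C@@H:7]1[N:8]=[N:9][C@@H:4](C(C)=O)[CH2:5]1`.

What the drawings show is plain enough. C4 carries an acetyl group and is joined to N9, which in turn is joined to the end nitrogen N8. C7 carries a methylthio group, and C5 is the methylene end of the alkene. C4-C5 forms and N8-C7 forms, so a ring of five atoms closes, made of C4, C5, C7, N8 and N9.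

From there the forecaster reasoned about the substituents. It thought that the acetyl group would pull electron density from C4 and, probably mistakenly, that this would make that carbon the electron-seeking end of its molecule; in a diazo compound the carbon is normally the electron-giving end and the terminal nitrogen the electron-seeking one. It reasoned that the methylthio group would push density into the alkene and that C5 would be the electron-giving carbon. On that view of C4, the leading orbital contact was expected to run from the filled alkene orbital at C5 to the empty orbital at C4. On the sulfur-bearing C7 the forecaster pictured only a small share of that alkene orbital, so N8-C7 should still be the longer of the two contacts at the transition state. For the barrier, the forecaster judged that the two partners should suit each other well. It assumed that the s-trans shape would keep the acetyl group conjugated yet would forgo an inner oxygen-nitrogen contact. Its guess for the barrier was set with both thoughts in mind. Finally, the forecaster reasoned that trading pi bonds for two sigma bonds should release a good deal of energy, so the transition state should come early.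

Now the calculation, starting with geometry. The located saddle point, with the acetyl carbonyl group s-trans to the reacting C4-N9 double bond, shows lengths of 2.16 Å for C4-C5 and 2.28 Å for N8-C7 at the transition state. For scale, the finished ring has a C4-C5 distance of 1.53 Å at the product end of the path and an N8-C7 distance of 1.49 Å. As for the course of events, along the path the bonds change in one stage.

A word on bookkeeping: the bond orders are of Wiberg's kind, in the IAO basis and the charges are IAO charges, at B3LYP-D3(BJ)/def2-SVP. By that measure, the bond order of C4-C5 at the transition state, 0.39, is larger than that of N8-C7, 0.32. Averaged over the pair, the two forming bonds have made 36% of their change in bond order on average at the transition state.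

The orbital question can be put to the frontier levels of the two molecules. There the calculation finds that the gap from the HOMO of partner A to the LUMO of partner B at B3LYP-D3(BJ)/def2-SVP, 6.9 eV, is larger than the gap from the HOMO of partner B to the LUMO of partner A at B3LYP-D3(BJ)/def2-SVP, 3.6 eV.

Then the energies, with the convention that what follows is electronic energy at ωB97X-D/def2-TZVP on geometries from B3LYP-D3(BJ)/def2-SVP in the gas phase wherever nothing else is named, with each barrier counted from the separated molecules. The calculation gives a barrier of 20.8 kcal/mol in electronic energy above the separated molecules at ωB97X-D/def2-TZVP//B3LYP-D3(BJ)/def2-SVP in the gas phase. The choice of method matters for this number: on this one geometry the barrier in electronic energy above the separated molecules in the gas phase comes to 14.6 kcal/mol at B3LYP-D3(BJ)/def2-SVP, 17.3 kcal/mol at B3LYP-D3(BJ)/def2-TZVP, 18.0 kcal/mol at M06-2X/def2-SVP, 17.8 kcal/mol at ωB97X-D/def2-SVP and 20.8 kcal/mol at ωB97X-D/def2-TZVP. Across the whole step the calculation gives a reaction energy of -29.7 kcal/mol in electronic energy between the separate, relaxed molecules of the two sides at ωB97X-D/def2-TZVP//B3LYP-D3(BJ)/def2-SVP in the gas phase.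

Where does the climb go? Splitting the saddle point into its two bent pieces, the calculation finds that the electronic distortion energy of partner B at B3LYP-D3(BJ)/def2-SVP in the gas phase, 7.5 kcal/mol, is smaller than that of partner A, 24.3 kcal/mol. Against these costs stands an electronic interaction energy of -17.1 kcal/mol between the two distorted partners at the transition state at B3LYP-D3(BJ)/def2-SVP in the gas phase.

That leaves the guesses, one at a time. On the carbon-carbon contact: the blind forecast of 2.22 Å for C4-C5 at the transition state came out 0.06 Å too long, which counts as a hit. On the nitrogen-carbon contact: the forecast of 2.60 Å for N8-C7 came out 0.32 Å too long. On the place of the saddle point along the path: the blind forecast that the transition state would be early holds: this is an early transition state. On the height of the climb: the blind forecast of 16.0 kcal/mol for the barrier in electronic energy above the separated molecules at ωB97X-D/def2-TZVP//B3LYP-D3(BJ)/def2-SVP in the gas phase came out 4.8 kcal/mol too low.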